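A forecaster was shown the structures, the bonds that change, the level, the medium and the question, but none of the numbers of the calculation. Hidden from it were how high the saddle point stands, how far each bond has stretched there and how the bond orders are shared out. The reaction as drawn is `C[CH:7](N)[O:9][CH:1]=O>>C[C:7](N)=[O:9].O=[CH2:1]`. In the reactant C7 bears a methyl group, an amino group, H7 and O9, and O9 links C7 to the formyl carbon C1. In the products C7 is the carbonyl carbon of an amide, double-bonded to O9, and C1 is the carbon of formaldehyde, now bonded to the former H7. C1-H7 forms, C7-H7 breaks, C1-O9 breaks and C7-O9 rises to a double bond. The reacting atoms C7, H7, C1 and O9 form a ring of four atoms at the transition state.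

The forecaster reasoned that H7 would have to travel around this tight ring along a strongly bent path. It argued that overlap for the migrating hydrogen should be poor at both ends at once, and that such a shift should be intrinsically expensive. Some relief was expected from the substituents. The amino group and the developing carbonyl should stabilise C7 as H7 leaves in a hydride-like way. C1 should gain cationic character as C1-O9 stretches, and that character should welcome the incoming hydrogen. The forecaster concluded that this push-pull pattern would bring the barrier beneath that of an unsubstituted four-center shift but would leave the shift costly. The forecaster expected the heavy-atom motion and the hydrogen transfer to be coupled and roughly synchronous. It pictured C1-O9 clearly stretched and C7-H7 extended at the transition state, with the hydrogen in flight. The forecaster concluded that bond making and bond breaking would stand in balance, and that the transition state would be central.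

Now the computed path. What follows is electronic energy at ωB97M-V/def2-TZVP on geometries from B3LYP-D3(BJ)/def2-SVP in the gas phase wherever nothing else is named, with each barrier counted from the minimum at the reactant end of the path. The path has a single stage, and its saddle point carries a single imaginary frequency of 1066i cm-1. The energy balance of the step comes out as a reaction energy of 6.9 kcal/mol in electronic energy between the minima at the two ends of the path at ωB97M-V/def2-TZVP//B3LYP-D3(BJ)/def2-SVP in the gas phase. The climb to the saddle point amounts to a barrier of 58.2 kcal/mol in electronic energy above the minimum at the reactant end of the path at ωB97M-V/def2-TZVP//B3LYP-D3(BJ)/def2-SVP in the gas phase. The blind forecast of 47.0 kcal/mol for the barrier in electronic energy above the minimum at the reactant end of the path at ωB97M-V/def2-TZVP//B3LYP-D3(BJ)/def2-SVP in the gas phase lies 11.2 kcal/mol under the calculated value.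

The geometry comes next, bond by bond. The bond that H7 leaves starts with C7-H7 measuring 1.10 Å at the reactant end of the path and then shows C7-H7 measuring 1.53 Å at the transition state. The forecast of 1.40 Å for C7-H7 is 0.13 Å shorter than the calculated value. On the oxygen side of the formyl carbon, the optimised structures have C1-O9 measuring 1.33 Å at the reactant end of the path and C1-O9 measuring 1.59 Å at the transition state. The forecast of 1.95 Å for C1-O9 is 0.36 Å longer than the calculated value. The new bond to hydrogen passes through C1-H7 measuring 1.35 Å on its way to C1-H7 measuring 1.12 Å at the product end of the path. C1-H7 at the transition state, 1.35 Å, is shorter than C7-H7, 1.53 Å.

By bond order is meant the Wiberg bond order in the IAO basis, by charge the IAO charge, at B3LYP-D3(BJ)/def2-SVP. The ring at the saddle point has a C1-H7 bond order of 0.49 at the transition state, a C7-H7 bond order of 0.32 and a C1-O9 bond order of 0.64. Its fourth side, the future carbonyl, has a C7-O9 bond order of 1.10. For the migrating hydrogen the calculation has a charge of 0.12 e on H7 at the reactant end of the path and a charge of 0.00 e on H7 at the transition state. The carbon it leaves shows a charge of 0.20 e on C7 at the reactant end of the path and a charge of 0.39 e on C7 at the transition state. The oxygen in the ring has a charge of -0.34 e on O9 at the reactant end of the path and a charge of -0.46 e on O9 at the transition state. The formyl carbon has a charge of 0.39 e on C1 at the reactant end of the path and a charge of 0.28 e on C1 at the transition state. By these charges, the forecast that C1 would gain cationic character does not hold.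

The motion across the saddle point can be divided among the bonds. C7-H7 makes up 59% of the stretching of the three forming and breaking bonds in the imaginary mode. C1-H7 makes up 38% of the stretching of the three forming and breaking bonds in the imaginary mode. C1-O9 makes up 3% of the stretching of the three forming and breaking bonds in the imaginary mode.

There remains the look of the transition state. C1-H7 stands at 54% of its change in bond order at the transition state. C7-H7 stands at 65% of its change in bond order. C1-O9 stands at 45% of its change in bond order. On average the three forming and breaking bonds stand at 55% of their change in bond order, with a synchronicity of 0.90 at the transition state. The blind forecast that the transition state would be central holds: the transition state is central.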